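In `CO[B:2](OC)[CH2:8][C:7]#[CH:4]`, B2 carries two methoxy groups and the methylene carbon C8, and C8 is bonded to C7 of a terminal alkyne whose far end, C4, bears a hydrogen. In `FC(F)(F)[CH:3]=[O:6]`, trifluoroacetaldehyde, the carbonyl carbon C3 carries a trifluoromethyl group and a hydrogen, and its oxygen is O6. The product side is the single molecule `CO[B:2](OC)[O:6][C@H:3](C(F)(F)F)[CH:4]=[C:7]=[CH2:8]`. As drawn, from left to right, this step is a propargylboration of an aldehyde, in which the far end of the triple bond takes the carbonyl carbon over a ring of six.

Two bonds are new on the product side: C4-C3, which joins the alkyne end to the carbonyl carbon, and B2-O6, which joins boron to the carbonyl oxygen. One bond is gone, C8-B2. The carbons C4, C7 and C8 form an allene in the product, with a methylene end at C8 and a hydrogen on C4. C7-C8 rises to a double bond, and C4-C7, a triple bond on the reactant side, is a double bond on the product side. O6-C3 drops to a single bond. B2 bears three oxygens in the product, and O6 links it to C3. C3 carries four different groups there, the trifluoromethyl group, a hydrogen, O6 and C4, and it is drawn as a stereocentre with one configuration.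

Electronic energies in the gas phase are used throughout; reaction energies are differences between the separate, relaxed molecules of the two sides; one set of geometries, optimised at B3LYP-D3(BJ)/def2-SVP, serves both levels. At B3LYP-D3(BJ)/def2-SVP this step's reaction energy is -57.4 kcal/mol; at ωB97M-V/def2-TZVP it is -52.9 kcal/mol, a shift of +4.5 kcal/mol. For this class (34 counted steps), the same change of level shifts the reaction energy by +3.8 kcal/mol in the median, by +2.9 kcal/mol to +4.7 kcal/mol in eight of ten; among those counted, this step lies inside that span. For a further step of this class, the class's rule gives that step's reaction energy at ωB97M-V/def2-TZVP as the one at B3LYP-D3(BJ)/def2-SVP plus 3.8 kcal/mol; 0.9 kcal/mol is the margin, that span's farthest reach from its median; the margin tells how well the one level can stand in for the other in this class, not how accurate either is. For this step the rule yields -57.4 kcal/mol plus 3.8 kcal/mol, that is -53.6 kcal/mol, against -52.9 kcal/mol at ωB97M-V/def2-TZVP; the difference, 0.7 kcal/mol, is inside the margin.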